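Start with me at the reactant end of the path, before any bond has started to change. Here is the step as drawn: `C/[N:6]=[N+:5](\C)[N-:3]c1cc(F)cc(F)c1.Cl[C:7]#[CH:8]>>C[N:6]1[N:5](C)[N:3](c2cc(F)cc(F)c2)[CH:8]=[C:7]1Cl`. The step drawn here, read from left to right, is a 1,3-dipolar cycloaddition of an azimine to an alkyne.

What do you have in front of you at this end? Two separate molecules. One is the azimine, a chain of three nitrogen atoms: N6, N5 and N3. N6 carries a methyl group and is double-bonded to N5. N5 carries another methyl group and a formal positive charge. N3 carries a formal negative charge and an aryl group, a phenyl ring with two fluorine atoms, each meta to the ring carbon bonded to N3. The other molecule is chloroacetylene. Its two carbon atoms, C7 and C8, are joined by a triple bond; C7 bears the chlorine atom and C8 bears the hydrogen atom.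

Now, which atoms meet? Read the labels across the arrow. N6, the chain end with the methyl group, meets C7, the carbon with the chlorine atom, and N6-C7 forms. N3, the chain end with the aryl group, meets C8, the carbon with the hydrogen atom, and N3-C8 forms. So two new bonds appear, and no bond breaks as drawn. N6-N5 drops to a single bond. C7-C8, a triple bond in the alkyne, is a double bond in the product.

What does the product look like? Walk round it: N6, N5, N3, C8, C7 and back to N6. The drawn product carries no formal charges. Each atom keeps the group it came with: a methyl group on N6, a methyl group on N5, the aryl group on N3. The chlorine atom on C7 now stands next to N6, and the hydrogen atom on C8 stands next to N3. At the saddle point, the reacting atoms form a ring of five atoms.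

So what do you look at along this path? How far have N6-C7 and N3-C8 come at the saddle point, and where does this step stand among its like?

Energies are electronic, at B3LYP-D3(BJ)/def2-SVP in the gas phase, counted from the complex of the two partners; how far a bond has come means the share made of its change in Wiberg bond order between the path's two ends. 17.9 kcal/mol is the barrier, -48.6 kcal/mol the reaction energy. At the saddle point N6-C7 measures 2.10 Å (bond order 0.35) and N3-C8 measures 2.23 Å (bond order 0.29). The 158 steps of its class, computed alike, have a median of 30% for how far the two forming bonds have come at the saddle point, and eight of ten lie between 28% and 32%; here it is 30% on the mean: this step lies inside that span. These steps split at their median reaction energy, -51.5 kcal/mol: the more downhill half has its saddle points at a median of 29%, the other half at 30%: within a point of each other: in this class the two halves do not part; this step is of the less downhill half. Its class beside two others computed alike, in the order of their median reaction energies; each gives that median and the median of how far the bonds have come at the saddle points: this step's own class, 158 steps: -51.5 kcal/mol, 30%; 342 steps of the kind a [2+2] cycloaddition of a ketene with a carbonyl compound to a beta-lactone: -30.7 kcal/mol, 34%; 284 steps of the kind a four-electron ring opening of a 1-azetine: -6.2 kcal/mol, 46%. On a next step of this step's class allow for 2 points to either side of the class's median: eight of ten or more of its steps lie within that.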